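The bonds to be made and broken are named by the atom labels of the reaction as drawn: `C[C@:5]12[CH:10]=[CH:7][C@H:9]([O:8][C:6]1=O)[CH:4]=[C:11]2c1cccs1>>C[c:5]1[cH:10][cH:7][cH:9][cH:4][c:11]1-c1cccs1.O=[C:6]=[O:8]`. As drawn, from left to right, this step is a retro-Diels-Alder loss of carbon dioxide from the bicyclic adduct of a 2-pyrone and an alkyne. C5-C6 and C9-O8 are the two bonds that break, and no bond forms between atoms that stand apart in the reactant. In the reactant, C5 and C9 are bridgeheads linked by three bridges of two atoms each. One bridge consists of C10 and C7, joined by a double bond, and a second consists of C11 and C4, also joined by a double bond. The third is the lactone bridge, in which C6 is bonded to C5 and carries the carbonyl oxygen, while O8 is bonded to C6 and C9. C5 carries the methyl group and C9 a hydrogen atom. C11 carries a thiophene ring, attached through the ring carbon next to sulfur. The atoms of the lactone bridge, with the carbonyl oxygen, make up the other product, carbon dioxide, `O=[C:6]=[O:8]`, in which O8-C6 rises to a double bond. The biaryl product `C[c:5]1[cH:10][cH:7][cH:9][cH:4][c:11]1-c1cccs1` has a benzene ring built from C5, C10, C7, C9, C4 and C11, with the methyl group on C5 and the thiophene ring on the neighbouring C11. C5-C10, C5-C11, C7-C9 and C9-C4, drawn single in the reactant, are bonds of that benzene ring, as are C10-C7 and C11-C4, drawn double there.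

The comparison is of electronic energies in the gas phase; both levels are run on one set of geometries, from B3LYP-D3(BJ)/def2-SVP; reaction energies are differences between the separate, relaxed molecules of the two sides. For this step the calculation gives a reaction energy of -45.7 kcal/mol at M06-2X/def2-TZVP and of -43.3 kcal/mol at ωB97M-V/def2-TZVP, a shift of +2.4 kcal/mol. Over 367 counted steps of this class, shifts run from +2.4 kcal/mol to +3.2 kcal/mol in eight cases of ten, with a median of +2.7 kcal/mol; this step, one of those counted, lies at the lower end of that span. For a further step of this class, the estimate of the reaction energy at ωB97M-V/def2-TZVP is the value at M06-2X/def2-TZVP plus 2.7 kcal/mol; the margin is 0.5 kcal/mol, that span's farthest reach from its median; the margin tells how well the one level can stand in for the other in this class, not how accurate either is. Applied to this step, the rule turns -45.7 kcal/mol into -43.0 kcal/mol (plus 2.7 kcal/mol); the calculation at ωB97M-V/def2-TZVP has -43.3 kcal/mol; the difference, 0.3 kcal/mol, is inside the margin.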